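`[H]/N=[C:5]1\[C-:2](C)[CH2:6][NH2+:8]1`

The bonds to be made and broken here run between N8, C6, C2 and C5 in `[H]/N=[C:5]1\[C-:2](C)[CH2:6][NH2+:8]1>>[H]/N=[C:5](\[C:2](C)=[CH2:6])[NH2:8]`.

In this step a carbon-nitrogen bond breaks and a carbon-carbon single bond becomes a double bond; the steps of its class, steps that start from one molecule, taken from a public data set and computed anew, all share this pattern of bonds between the same elements.

The class takes in which changing bonds share an atom and leaves out all else in a structure; in size the members go up to 10 non-hydrogen atoms.

What is the reactant? It is a four-membered ring, in the order C5, C2, C6, N8, and N8 is bonded back to C5. Two formal charges stand in it, a minus on C2 and a plus on N8, and the molecule as a whole is neutral.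

What sits at these atoms? C5 carries a nitrogen outside the ring through a double bond, an imine nitrogen with one hydrogen of its own. C2 carries a methyl group. C6 is a methylene carbon with two hydrogens, and N8 has two hydrogens as well.

Which bond goes? N8-C6 breaks, and the ring opens. No new pair of atoms comes to be bonded.

What is new in the product `[H]/N=[C:5](/[NH2:8])[C:2](=[CH2:6])C`? C2-C6 rises to a double bond, with C6 as a methylene end. N8 is a neutral amino group on C5, and C2 bears no charge.

Electronic energies in the gas phase, barriers from the minimum at the reactant end of the path; both levels on geometries from B3LYP-D3(BJ)/def2-SVP.

13.2 kcal/mol at B3LYP/def2-SVP, 13.0 kcal/mol at B3LYP-D3(BJ)/def2-SVP: this step's barrier moves by -0.2 kcal/mol between the two.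

Among the 87 steps of its class computed alike the median move is +0.2 kcal/mol; between -0.1 kcal/mol and +0.5 kcal/mol lie eight of ten: this step lies under the lower end of that span.

A small median move, +0.2 kcal/mol: the allowance is what to mind; what carries over to a next step computed alike is the barrier at B3LYP/def2-SVP plus the class's median, with an allowance of 0.3 kcal/mol, as an estimate of the barrier at B3LYP-D3(BJ)/def2-SVP: it held in eight of ten or more of these steps.

With nothing added this step's barriers at B3LYP/def2-SVP and at B3LYP-D3(BJ)/def2-SVP lie 0.2 kcal/mol apart; the sum with the median, 13.4 kcal/mol, is 0.4 kcal/mol off, outside the allowance; for this one step adding the median widens the miss.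

This step belongs to the 87 steps counted.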